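The forecaster pictured a bicyclic cage that would throw off dinitrogen and relax into a single ring. The reactant is `C[C@@]1(C2CC2)C[C@:5]2(C)[N:7]=[N:8][C@H:6]1[N:4]=[N:9]2`. Its two bridgeheads are C5, which bears a methyl group, and C6, which bears a hydrogen. Three bridges join them: N7 and N8 make up one azo bridge, N9 and N4 make up the other, and a methylene carbon and the quaternary carbon that carries the methyl and cyclopropyl groups make up the third. In this step C5-N9 and N4-C6 break. N9-N4 ends as the triple bond of dinitrogen, C5-N7 and C6-N8 each rise to a double bond, and N8-N7 drops to a single bond. The organic product is `CC1=NN=C[C@](C)(C2CC2)C1`, a six-membered ring.

The forecaster reasoned that the driving force would be very large, since a cage tied by two weak carbon-nitrogen bonds would give free dinitrogen and a relaxed ring. It argued that so strongly exothermic a fragmentation should reach its transition state early, with the breaking bonds stretched only modestly beyond their resting length. Two bonds would still have to unzip partly against the cage, and the forecaster reasoned that the barrier could not be trivial. The forecaster judged that the tertiary bridgehead C5 would support partial positive or radical character better than C6. It reasoned that C5-N9 should therefore stretch beyond N4-C6 at the transition state. The forecaster concluded that the transition state would be early and the barrier moderate.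

The calculation can now speak to these points, beginning with the height of the barrier. Barriers are counted from the reactant at its lowest located minimum; unless something else is named they are given in electronic energy, in the gas phase, at ωB97X-D/def2-SVP//B3LYP-D3(BJ)/def2-SVP. The saddle point has a single imaginary frequency of 518i cm-1. The climb from the cage to that saddle point comes out as a 14.6 kcal/mol barrier in electronic energy above the reactant at its lowest located minimum at ωB97X-D/def2-SVP//B3LYP-D3(BJ)/def2-SVP in the gas phase. The blind forecast of 24.0 kcal/mol for the barrier in electronic energy above the reactant at its lowest located minimum at ωB97X-D/def2-SVP//B3LYP-D3(BJ)/def2-SVP in the gas phase came out 9.4 kcal/mol too high. For the whole step the calculation reports a reaction energy in electronic energy between the separate, relaxed molecules of the two sides at ωB97X-D/def2-SVP//B3LYP-D3(BJ)/def2-SVP in the gas phase that comes to -32.2 kcal/mol.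

Next come the two bonds that tie the leaving nitrogens to the bridgeheads. The optimised cage has C5-N9 measuring 1.49 Å at the reactant end of the path, and the saddle point has C5-N9 measuring 1.83 Å at the transition state. The forecast of 2.05 Å for C5-N9 came out 0.22 Å too long. The partner bond at the other bridgehead starts from N4-C6 measuring 1.48 Å at the reactant end of the path and reaches N4-C6 measuring 1.80 Å at the transition state. The forecast of 1.95 Å for N4-C6 came out 0.15 Å too long, which counts as a hit.

The bonding at the saddle point comes next. The charges are IAO charges and the bond orders are of Wiberg's kind, in the IAO basis, at B3LYP-D3(BJ)/def2-SVP. The bond order of C5-N9 at the transition state, 0.54, and that of N4-C6, 0.58, are about the same. Within the ring that remains, the saddle point has a bond order of 1.26 for C5-N7 at the transition state, a bond order of 1.27 for C6-N8 and a bond order of 1.54 for N8-N7. The departing pair of nitrogens shows a bond order of 2.34 for N9-N4. On one atom of that pair the calculation has a charge of -0.12 e on N9 at the reactant end of the path and a charge of -0.06 e on N9 at the transition state. Its partner shows a charge of -0.11 e on N4 at the reactant end of the path and a charge of -0.05 e on N4 at the transition state.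

The motion along the path remains to be described. Here the path runs in one stage, and along the path C5-N9 and N4-C6 change together. Of the stretching of the two breaking bonds in the imaginary mode, C5-N9 makes up 51%. The saddle point has a synchronicity of 0.96 at the transition state.

That leaves the question of how far along the path the saddle point lies. C5-N9 has made 43% of its change in bond order at the transition state, and N4-C6 has made 40% of its change in bond order. The two breaking bonds have made 42% of their change in bond order on average. The blind forecast that the transition state would be early does not hold: the saddle point is central.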